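Take the reaction as drawn, and read off which groups sit on the labelled atoms: `C/[N:1]=[C:8](\C)[O:6][C:4](=O)c1cccnc1>>C[N:1]([C:8](C)=[O:6])[C:4](=O)c1cccnc1`. As drawn, from left to right, this step is a Mumm rearrangement.

What do you have on the left? One neutral molecule, and the right side holds one neutral molecule with the same atoms. What sits on N1? A methyl group, and a double bond to C8. And what else does C8 bear? A second methyl group, and O6, joined by a single bond. The other bond of O6 runs to C4. C4 is a carbonyl carbon with its own doubly bonded oxygen, and it carries a six-membered pyridine ring, attached through a ring carbon that stands one carbon away from the ring nitrogen. The chain of reacting atoms reads N1, C8, O6, C4, with N1 and C4 at its two ends and unbonded to each other on the left.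

Which bonds change? Four of them, all within that chain. N1-C4 forms, a new bond that joins the two ends. O6-C4 breaks. C8-O6 rises to a double bond. C8-N1 drops to a single bond.

What do you find on the right? N1 now bears three single bonds: to its methyl group, to C8 and to C4. C8 is the carbonyl carbon of an acetyl group, with O6 as its oxygen, and C4 keeps its carbonyl oxygen and the pyridine ring. That makes the product an imide.

Counted from the reactant at its lowest located minimum: electronic energies, gas phase, geometries from B3LYP-D3(BJ)/def2-SVP throughout. The barrier of this step: 22.0 kcal/mol at B3LYP/def2-SVP; 20.9 kcal/mol at B3LYP-D3(BJ)/def2-SVP; the move, -1.1 kcal/mol. Among the 51 steps of its class computed alike the median move is -0.9 kcal/mol; between -1.8 kcal/mol and +0.3 kcal/mol lie eight of ten: this step lies inside that span. The barrier at B3LYP/def2-SVP with the class's median added came within 1.2 kcal/mol of the barrier at B3LYP-D3(BJ)/def2-SVP in eight of ten or more of these steps: allow for as much on a next step of the class. For this step too the sum came within the allowance: 21.1 kcal/mol, 0.2 kcal/mol from its barrier at B3LYP-D3(BJ)/def2-SVP; without the median added the miss is 1.1 kcal/mol; this step is itself among the 51 steps counted.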